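`CC(C)(C)[CH2:3][CH2:5][O:9][CH:1]=[O:2]>>CC(C)(C)[CH:3]=[CH2:5].[O:9]=[CH:1][OH:2]`

`C[CH2:3][CH2:5][O:9][CH:1]=[O:2]>>C[CH:3]=[CH2:5].[O:9]=[CH:1][OH:2]`

Each of the two reactions drawn here, read from left to right, is an ester pyrolysis (syn elimination of an acid from a carboxylic or carbonic ester).

Both reactions share one formate ester core and one set of bond changes. In each molecule C1 bears a double bond to O2 and a single bond to O9; O9 is joined to C5, C5 to C3, and C3 carries H3. The H3-O2 bond forms, while the H3-C3 and C5-O9 bonds break. C3-C5 rises to a double bond, O9-C1 rises to a double bond, and C1-O2 drops to a single bond. The reacting atoms form a ring of six atoms at the transition state. The group on O9 is the one change: the 3,3-dimethylbutyl member is the 3,3-dimethylbutyl ester of formic acid, the propyl member its propyl ester. The difference lies on C3, an atom that loses a bond: a tert-butyl group in the 3,3-dimethylbutyl member, a methyl group in the propyl member. Each reaction gives formic acid, with the former H3 on O2, and an alkene: propene for the propyl member, and for the 3,3-dimethylbutyl member the alkene with the tert-butyl group on C3.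

All barriers here are electronic energies from one level, B3LYP-D3(BJ)/def2-SVP; each structure is the one optimised in the gas phase, with the solvent model added by a single-point calculation; the zero of both barriers is the reactant at its lowest located minimum; at 1.0 kcal/mol or less a gap counts as too close to call. In the gas phase, the 3,3-dimethylbutyl member has a barrier of 47.9 kcal/mol and the propyl member one of 49.8 kcal/mol; the 3,3-dimethylbutyl member's is the lower by 1.9 kcal/mol. For the 3,3-dimethylbutyl member the barrier in a conductor-like polarizable continuum model of acetonitrile is 47.3 kcal/mol, for the propyl member it is 49.2 kcal/mol: the 3,3-dimethylbutyl member has the lower barrier, by 1.9 kcal/mol. Going from the gas phase to the conductor-like model of acetonitrile, the barrier of the 3,3-dimethylbutyl member moves by -0.6 kcal/mol, that of the propyl member by -0.6 kcal/mol; the gap, the propyl member's barrier less the 3,3-dimethylbutyl member's, stays at +1.9 kcal/mol: unchanged to the tenth. Across 157 counted pairs of 169 reactions in this class, a gap moves by 0.6 kcal/mol in the median where a barrier moves by 0.6 kcal/mol (sizes alone), and by 1.4 kcal/mol or less in eight pairs of ten; where the gap is called in the gas phase, in 105 pairs, the order holds in the conductor-like model of acetonitrile in 99, turns in none and is too close to call in 6; the count takes in this pair too. For a further pair of this class, carry the gap over from the gas phase to the conductor-like model of acetonitrile unchanged and allow 1.4 kcal/mol, which covers eight cases of ten; a barrier by itself moves by 0.6 kcal/mol in the median, no further than a gap (0.6 kcal/mol); the 1.4 kcal/mol comes from the spread of the gaps' moves and says nothing of the error of the continuum model. This pair's gap moves by 0.0 kcal/mol, within the allowance of 1.4 kcal/mol; and the order stands: the lower barrier is the 3,3-dimethylbutyl member's in the gas phase and in the conductor-like model of acetonitrile.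

How often such an estimate holds was counted on some computed cases of the class; for further cases it may hold less often.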